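How high is the barrier when this amide turns over? Start with the drawing: `[CH2:4]1c2c(nc(nc2NCCCC)N)C[CH2:2][N:1]1[C:6](=[O:5])[c:3]1c(nc[s:7]1)C`. No bond forms or breaks: this is a rotation around the carbon-nitrogen bond in a tertiary amide. N1 sits in a six-membered ring fused to a pyrimidine, and its ring neighbours are the methylene carbons C4 and C2. C4 is bonded directly to the pyrimidine, while C2 reaches it through one further methylene. The pyrimidine also carries an amino group and a butylamino group, the butylamino on the carbon next to the fusion atom that holds C4. On the far side of N1, C6 holds O5 and C3. C3 belongs to a five-membered thiazole ring, with S7 on one flank and a methyl-bearing carbon on the other. The source of the coordinates and energies is the neural network potential OrbMol v2. The drawing fixes the bonds and leaves the shape open, and start and end look the same on paper, which leaves a handful of questions for the walk.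

Which ring carbon faces O5 at each end? C4 and C2 trade places: C4 is on the side of O5 in the form it leaves, C2 in the form it reaches. At the saddle point the torsion O5-C6-N1-C4 comes to 61°; it is about 0° in the form it leaves and about -175° in the form it reaches. The torsion angle O5-C6-N1-C2 is about -155° in the form it leaves, -60° at the transition state and about -20° in the form it reaches. At the transition state C4 and C2 straddle the carbonyl plane and lean toward O5.

Does N1 stay planar on the way over? The sum of the three bond angles at N1 reads about 330° at the transition state, against 356° in the form it leaves and 357° in the form it reaches. Just one of the two paths over the top was computed.

What happens to the bonds around C6? C6-N1 is 1.37 Å in the form it leaves, 1.44 Å in the transition state and 1.36 Å in the form it reaches. C6-O5 is 1.22 Å in the form it leaves, 1.21 Å at the transition state and 1.22 Å in the form it reaches. C6-C3 passes from 1.49 Å through 1.46 Å in the transition structure to 1.50 Å.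

Does the thiazole ring join in? A turn about C6-C3 comes with the motion. The tilt about C6-C3, counted from flat, is about 45° in the form it leaves, about 0° in the transition state and about 65° in the form it reaches.

Now for the opening question. Barriers count from the first minimum, in gas-phase electronic energy. Getting over the top takes a barrier of 9.8 kcal/mol. The path started from a single initial conformer. The end minus the start is 0.0 kcal/mol, too little to call one the lower. OrbMol v2 approximates ωB97M-V/def2-TZVPD.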